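`O=[c:6]1[o:7][c:5](-c2ccccc2)[n:2][n:9]1-c1cccnc1`

Read the ring as drawn. It has five atoms: C5, N2, N9, C6 and O7. C5 carries a phenyl group, N9 carries a pyridyl ring, and C6 carries the carbonyl oxygen and sits between O7 and N9. The reaction as drawn is `O=[c:6]1[o:7][c:5](-c2ccccc2)[n:2][n:9]1-c1cccnc1>>O=[C:6]=[O:7].c1ccc([C:5]#[N+:2][N-:9]c2cccnc2)cc1`. The step drawn here, read from left to right, is a loss of carbon dioxide from a 1,3,4-oxadiazol-2(3H)-one to a nitrile imine. Two ring bonds break, C5-O7 and N9-C6. C6 and O7 leave with the carbonyl oxygen as carbon dioxide, and C5, N2 and N9 stay on as the nitrile imine with their phenyl and pyridyl groups.

From the structures one would expect a price to be paid before the double bonds of carbon dioxide and the carbon-nitrogen triple bond of the nitrile imine could form, and the forecaster concluded that the transition state should lie toward the product side. The forecaster reasoned that the N9 lone pair would strengthen N9-C6 by donation into the carbonyl. The pyridyl ring on N9 should do little to weaken that bond. The forecaster judged C5-O7 to be the weaker link, and it thought the phenyl group on C5 would stabilise that carbon as the carbon-nitrogen bond shortened. C5-O7 should therefore lengthen first and most. The forecaster pictured one transition state on a path in two stages. A second phase would then release carbon dioxide. The forecaster assumed this step would need strong heating, and it inferred a figure for the barrier from that.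

What follows is electronic energy at B3LYP-D3(BJ)/def2-SVP in the gas phase wherever nothing else is named, with each barrier counted from the minimum at the reactant end of the path. The bond orders are of Wiberg's kind, in the IAO basis. The bonds to watch are C5-O7 and N9-C6: 1% into the stretch of the path in which the bonds change, the electronic energy at B3LYP-D3(BJ)/def2-SVP in the gas phase stands at 11.4 kcal/mol above the minimum at the reactant end of the path; C5-O7 is 1.48 Å long (bond order 0.97), N9-C6 is 1.40 Å long (1.08).

Where does the transition state lie? The transition state comes at 55% of the stretch of the path in which the bonds change. The climb to it comes out as a barrier of 52.5 kcal/mol in electronic energy above the minimum at the reactant end of the path at B3LYP-D3(BJ)/def2-SVP in the gas phase. Beside it stands a barrier of 59.2 kcal/mol in electronic energy above the minimum at the reactant end of the path at ωB97M-V/def2-TZVP//B3LYP-D3(BJ)/def2-SVP in the gas phase. The blind forecast of 39.0 kcal/mol for the barrier in electronic energy above the minimum at the reactant end of the path at B3LYP-D3(BJ)/def2-SVP in the gas phase came out 13.5 kcal/mol too low.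

And how do the two bonds stand at the saddle point itself? At the transition state, C5-O7 is further along than N9-C6. On the place of the saddle point, the blind forecast that the transition state would be late holds: judged by how far the bond changes have come, the transition state is late.

Do C5-O7 and N9-C6 change together or one after the other? The forecast that C5-O7 would change before N9-C6 along the path holds: along the path C5-O7 changes before N9-C6. In numbers, C5-O7 is half changed at 30% of the stretch of the path in which the bonds change, and N9-C6 is half changed at 52% of that stretch. The shape of the path: the blind forecast that the path would run in two stages does not hold: the path has a single stage.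

Look again at C5-O7 and N9-C6: 97% into the stretch of the path in which the bonds change, the electronic energy at B3LYP-D3(BJ)/def2-SVP in the gas phase stands at 44.0 kcal/mol above the minimum at the reactant end of the path; C5-O7 is 2.70 Å long (bond order 0.02), N9-C6 is 2.24 Å long (0.13). The point at 97% of that stretch is not the path's end: its energy stands 8.0 kcal/mol above the minimum at the product end of the path. The calculation gives a 36.0 kcal/mol reaction energy in electronic energy between the minima at the two ends of the path at B3LYP-D3(BJ)/def2-SVP in the gas phase.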